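The alkyne `COC(=O)OC(C)(C)[C:7]#[CH:6]` ends in C6, which carries one hydrogen, while C7 is bonded to a carbon bearing two methyl groups and the oxygen of a methyl carbonate group. The second reactant, `C[S:3][OH:9]`, is a sulfenic acid: S3 carries a methyl group and is singly bonded to O9, and O9 carries H9. The product is `COC(=O)OC(C)(C)/[CH:7]=[CH:6]/[S@:3](C)=[O:9]`. The step drawn here, read from left to right, is a syn addition of a sulfenic acid to an alkyne over five centres, giving the vinyl sulfoxide. Two bonds are new on the product side: C7-H9, at the alkyne carbon that bears the substituted carbon, and C6-S3, at the carbon that carries the terminal hydrogen. One bond is gone, O9-H9, as H9 passes from O9 to C7. C7-C6, a triple bond in the alkyne, is a double bond in the product, and each of its two carbons carries one hydrogen there. The sulfur S3 is bonded to three partners as drawn: the methyl group, C6 and O9, with O9 doubly bound and S3 drawn as a stereocentre. Across the double bond, S3 and H9 stand on the same side, and the carbon bearing the carbonate oxygen stands opposite S3. Reaction energies are differences between the separate, relaxed molecules of the two sides; the geometries come from B3LYP-D3(BJ)/def2-SVP and stay the same at both levels; all energies are electronic energies in the gas phase. From B3LYP/def2-SVP to B3LYP-D3(BJ)/def2-SVP this step's reaction energy goes from -23.6 kcal/mol to -29.5 kcal/mol; the shift is -5.9 kcal/mol. Among the 289 steps counted for this class, the shift has a median of -7.2 kcal/mol, eight of ten from -9.7 kcal/mol to -5.6 kcal/mol; this step is among those counted and lies inside that span. Given a further step of the class, take 7.2 kcal/mol off its reaction energy at B3LYP/def2-SVP to estimate the one at B3LYP-D3(BJ)/def2-SVP, allowing 2.5 kcal/mol, as far as that span reaches from the median; that margin is on the change of level alone. This step by the rule: -23.6 kcal/mol less 7.2 kcal/mol comes to -30.8 kcal/mol, where B3LYP-D3(BJ)/def2-SVP gives -29.5 kcal/mol, a gap of 1.3 kcal/mol, inside the margin.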